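Where on its path does the saddle point of the step `C[B:9](C)[CH2:8]/[CH:4]=[CH:3]/c1ccccc1F>>C[B:9](C)[C@@H:3](c1ccccc1F)[CH:4]=[CH2:8]` lie, and how does it stand among the steps of its class?

The bond B9-C3 has to be made and the bond B9-C8 has to be broken. The step drawn here, read from left to right, is a 1,3-borotropic shift of an allylboron compound.

The reactant `C[B:9](C)[CH2:8]/[CH:4]=[CH:3]/c1ccccc1F` is a neutral organoborane. Its boron atom B9 carries two methyl groups and the methylene carbon C8, and so has three neighbours, all of them carbon. C8 is joined to C4, and C4 is joined to C3 by a double bond, drawn trans, with C8 on one end and the aromatic ring on the other. C4 carries one hydrogen and no other group. C3 carries one hydrogen and a phenyl ring with a fluorine on the ring carbon next to the point of attachment, so the fluorine stands ortho to C3.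

The product `[CH2:8]=[CH:4][C@@H:3]([B:9](C)C)c1ccccc1F` is an isomer of the reactant. In it B9 still carries the two methyl groups, and its third neighbour is now C3. C3 is a stereocentre, drawn as one configuration, with four different neighbours: B9, C4, the fluorophenyl ring and a hydrogen. C4 and C8 make up a vinyl group, with C8 as its methylene end.

Read across the step, one bond forms, B9-C3, and one breaks, B9-C8. Along the chain of three carbons, C8-C4 rises to a double bond and C4-C3 drops to a single bond. The chain itself stays linked, and the boron atom passes from one of its outer carbons to the other. No hydrogen moves: C8 has two hydrogens in both structures, while C4 and C3 have one each. The two methyl groups stay on B9 and the fluorophenyl ring stays on C3. Counting neighbours, C3 goes from three to four and C8 from four to three, while B9 and C4 have three in both structures.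

Energies are electronic, at B3LYP-D3(BJ)/def2-SVP in the gas phase, counted from the minimum at the reactant end of the path; how far a bond has come means the share made of its change in Wiberg bond order between the path's two ends. 16.1 kcal/mol is the barrier, +2.8 kcal/mol the reaction energy. At the saddle point B9-C3 measures 1.77 Å (bond order 0.61) and B9-C8 measures 1.95 Å (bond order 0.48). The 135 steps of its class, computed alike, have a median of 54% for how far the two forming and breaking bonds have come at the saddle point, and eight of ten lie between 49% and 59%; here it is 58% on the mean: this step lies at the upper edge of that span, within a point of its end. These steps split at their median reaction energy, +4.5 kcal/mol: the less uphill half has its saddle points at a median of 52%, the other half at 54%: 2 points apart, the less uphill half the less far along, but step by step the tie is weak (a correlation of +0.49 between reaction energy and progress; under +0.50): in this class the two halves do not part clearly; this step is of the less uphill half. The 154 classes computed alike, cut in three by their median reaction energies: in the most downhill third (-108.0 kcal/mol to -35.0 kcal/mol) the classes' saddle points lie at a median of 26%, in the middle third at 39%, in the third at the uphill end (-10.0 kcal/mol to +38.3 kcal/mol) at 51%; this step's class, at +4.5 kcal/mol, is of the last third; for related steps textbooks know this direction, the more downhill the earlier the saddle point, as the Hammond postulate. Eight of ten or more of the steps of this step's class keep within 5 points of its median; allow for as much on a next step of the class.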